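Of the two new bonds in this ring, which one comes further by the time we reach the saddle point? Let us put the step on the board: `[CH2:3]=[N+:4]=[N-:5].C/[CH:8]=[N:6]/c1ccc([N+](=O)[O-])cc1>>C[C@H:8]1[CH2:3][N:4]=[N:5][N:6]1c1ccc([N+](=O)[O-])cc1`. As drawn, from left to right, this step is a 1,3-dipolar cycloaddition of a diazo compound to an imine. To name the players, partner A is `[CH2:3]=[N+:4]=[N-:5]`, which bears C3, N4 and N5, and partner B is `C/[CH:8]=[N:6]/c1ccc([N+](=O)[O-])cc1`, which bears N6 and C8.

We start by reading the drawing. C3 is the methylene end of partner A, and N5 is its terminal nitrogen. In partner B, C8 carries a methyl group and a hydrogen, and N6 carries a benzene ring with a nitro group opposite the point of attachment. The product has a ring of five atoms: C8, C3, N4, N5 and N6. Two bonds have to form, C3-C8 and N5-N6. C3-N4 drops to a single bond, and so does C8-N6.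

That leaves us with some open questions. How far has each new bond come at the transition state, and where does that point lie between the two ends? Which partner gives electrons? What does the bending cost, how high is the barrier, and where does the step end?

We begin with the geometry. The optimised saddle point has C3-C8 at 2.01 Å and N5-N6 at 2.40 Å at the transition state. For comparison, the finished ring has a C3-C8 distance of 1.54 Å at the product end of the path and an N5-N6 distance of 1.37 Å.

Distances alone give us no measure of progress, so we need one more definition: by bond order is meant the Wiberg bond order in the IAO basis, by charge the IAO charge, at B3LYP-D3(BJ)/def2-SVP. With that on the board, the bond order of C3-C8 at the transition state, 0.48, is larger than that of N5-N6, 0.22. In terms of progress, C3-C8 stands at 49% of its change in bond order at the transition state, and N5-N6 stands at 19% of its change in bond order. This answers our opening question: C3-C8 is further along than N5-N6 at the transition state. Over the whole path, along the path C3-C8 changes before N5-N6, and along the path the bonds change in one stage. As for position, the transition state is early, and the two forming bonds have made 34% of their change in bond order on average at the transition state.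

Now we follow the electrons. At the saddle point, partner A has given up 0.24 e of charge at the transition state, and partner B has taken up 0.24 e of charge at the transition state. The orbitals of the separate partners speak to the same question: the gap from the HOMO of partner B to the LUMO of partner A at B3LYP-D3(BJ)/def2-SVP, 5.5 eV, is larger than the gap from the HOMO of partner A to the LUMO of partner B at B3LYP-D3(BJ)/def2-SVP, 3.7 eV.

From here on we talk about energies, and the level is M06-2X/def2-TZVP//B3LYP-D3(BJ)/def2-SVP in the gas phase and the energies are given in electronic energy, unless something else is named; a barrier is counted from the separated molecules. What does it cost to bend each partner into shape? The electronic distortion energy of partner B at B3LYP-D3(BJ)/def2-SVP in the gas phase, 12.1 kcal/mol, is smaller than that of partner A, 18.0 kcal/mol. Once the two are bent, the calculation finds an electronic interaction energy of -17.8 kcal/mol between the two distorted partners at the transition state at B3LYP-D3(BJ)/def2-SVP in the gas phase.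

How high is the climb for the whole step? We arrive at a 16.7 kcal/mol barrier in electronic energy above the separated molecules at M06-2X/def2-TZVP//B3LYP-D3(BJ)/def2-SVP in the gas phase. And where does the step end? It ends with a reaction energy of -26.2 kcal/mol in electronic energy between the separate, relaxed molecules of the two sides at M06-2X/def2-TZVP//B3LYP-D3(BJ)/def2-SVP in the gas phase.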